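How far does the barrier of this step depend on the kind of calculation behind it, and what do I allow for on a next step like it: `[H]/[N:7]=[C:6](/[CH:5]=[CH:4]/C)[N:8](N)N>>C[CH:4]([CH:5]=[C:6]=[NH:7])[N:8](N)N`?

The bonds to make and break are these: N8-C4 forms and N8-C6 breaks. What is called its class here: steps of two public data sets, computed anew, whose bonds form, break and change in order between the same elements and in the same pattern as this one's. Start with the reactant, on the left of the arrow. C6 has three neighbours: N7 through a double bond, and C5 and N8 each through a single bond. C6 bears no hydrogen, and N7 bears one. C5 and C4 are joined by a double bond. Each of them bears one hydrogen, and C4 also carries a methyl group. N8 is the middle atom of a chain of three nitrogens: two amino groups stand on it, and its third bond goes to C6. As drawn, the molecule has no ring and no formal charge.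

The unit of three nitrogens is what travels. It leaves C6 and arrives at C4, with C5 between the two, and its amino groups stay on N8. In the same step C5-C4 drops to a single bond and C6-C5 rises to a double bond. C6-N7 is drawn double on both sides of the arrow. At the saddle point, four of the five labelled atoms, N8, C4, C5 and C6, form a ring, and C6-N7 lies outside it.

New in the product is the bond from C4 to N8, along with a ketenimine unit made of C5, C6 and N7, in which C6 carries two double bonds. C4 now bears four single bonds: to its hydrogen, the methyl group, C5 and N8.

On geometries from B3LYP-D3(BJ)/def2-SVP throughout: electronic energies in the gas phase, with barriers from the minimum at the reactant end of the path. This step's barrier reads 54.3 kcal/mol at B3LYP/def2-SVP and 53.0 kcal/mol at B3LYP-D3(BJ)/def2-SVP, a move by -1.3 kcal/mol. Its class, 181 steps computed alike, has a median of -0.4 kcal/mol for that change, with eight of ten from -1.1 kcal/mol to +0.1 kcal/mol: this step lies under the lower end of that span. Between B3LYP/def2-SVP and B3LYP-D3(BJ)/def2-SVP the class's median move is small, -0.4 kcal/mol: on a next step of this class computed alike it is the allowance that counts: 0.7 kcal/mol around the barrier at B3LYP/def2-SVP with the median added, as in eight of ten or more of these steps. For this step the sum did not come within the allowance: 53.9 kcal/mol, 0.9 kcal/mol from its barrier at B3LYP-D3(BJ)/def2-SVP; without the median added the miss is 1.3 kcal/mol; this step is itself among the 181 steps counted.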